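Two bonds have to be made in `CC(C)/[CH:3]=[S+:2]/[O-:6].FC(F)(F)[C:4]#[C:5]C(F)(F)F>>CC(C)[C@@H:3]1[S:2][O:6][C:5](C(F)(F)F)=[C:4]1C(F)(F)F`: C3-C4 and O6-C5. As drawn, from left to right, this step is a 1,3-dipolar cycloaddition of a sulfine (a thiocarbonyl oxide) to an alkyne.

What else has to give? C3-S2, a double bond as drawn, drops to a single bond. C4-C5, a triple bond on the left of the arrow, stands as a double bond on the right. Now read the rest off the drawing. C3 keeps its hydrogen and its isopropyl group, and C4 and C5 each keep a trifluoromethyl group. The formal charges on S2 and O6 are gone in the product, which is a ring of five atoms, running S2, O6, C5, C4, C3.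

Where does the calculation come in? At the saddle point, the reacting atoms form a ring of five atoms. The saddle point and the minima on both sides were optimised at B3LYP-D3(BJ)/def2-SVP, and that is the geometry's own level. Every other level you meet in this case is a single point on those geometries. You have two open questions. How high is the barrier at the geometry's own level? And how far does that number differ from level to level?

Keep one convention in mind: unless something else is named, an energy here is an electronic energy at B3LYP-D3(BJ)/def2-SVP in the gas phase, and a barrier is counted from the separated molecules.

You get the shifts ahead of the barriers. The first two single points keep the functional of the geometry's own level and change the basis set. For the first, set against B3LYP-D3(BJ)/def2-SVP, B3LYP-D3(BJ)/6-31G(d)//B3LYP-D3(BJ)/def2-SVP moves the barrier, counted from the separated molecules, by 0.7 kcal/mol, which counts as about the same, both in electronic energy in the gas phase. For the second, set against B3LYP-D3(BJ)/def2-SVP, B3LYP-D3(BJ)/def2-TZVP//B3LYP-D3(BJ)/def2-SVP raises the barrier, counted from the separated molecules, by 10.0 kcal/mol, both in electronic energy in the gas phase. What happens with another functional? The third single point brings one in, with the basis set you just saw. Here, set against B3LYP-D3(BJ)/def2-SVP, M06-2X/def2-TZVP//B3LYP-D3(BJ)/def2-SVP raises the barrier, counted from the separated molecules, by 11.0 kcal/mol, both in electronic energy in the gas phase. A last functional remains, and you meet it with two basis sets. With the first of these, set against B3LYP-D3(BJ)/def2-SVP, ωB97X-D/def2-SVP//B3LYP-D3(BJ)/def2-SVP raises the barrier, counted from the separated molecules, by 4.7 kcal/mol, both in electronic energy in the gas phase. With the second, set against B3LYP-D3(BJ)/def2-SVP, ωB97X-D/def2-TZVP//B3LYP-D3(BJ)/def2-SVP raises the barrier, counted from the separated molecules, by 14.8 kcal/mol, both in electronic energy in the gas phase.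

Now the barriers themselves, in the same sequence. The geometry's own level has a barrier of 2.0 kcal/mol in electronic energy above the separated molecules at B3LYP-D3(BJ)/def2-SVP in the gas phase. The first single point yields a barrier of 2.7 kcal/mol in electronic energy above the separated molecules at B3LYP-D3(BJ)/6-31G(d)//B3LYP-D3(BJ)/def2-SVP in the gas phase. The second comes out with a barrier of 12.0 kcal/mol in electronic energy above the separated molecules at B3LYP-D3(BJ)/def2-TZVP//B3LYP-D3(BJ)/def2-SVP in the gas phase. The third has a barrier of 13.0 kcal/mol in electronic energy above the separated molecules at M06-2X/def2-TZVP//B3LYP-D3(BJ)/def2-SVP in the gas phase. For the fourth, the calculation arrives at a barrier of 6.7 kcal/mol in electronic energy above the separated molecules at ωB97X-D/def2-SVP//B3LYP-D3(BJ)/def2-SVP in the gas phase. The fifth yields a barrier of 16.8 kcal/mol in electronic energy above the separated molecules at ωB97X-D/def2-TZVP//B3LYP-D3(BJ)/def2-SVP in the gas phase.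

And the whole step, from the two molecules on the left to the ring on the right? Go through the levels once again. The geometry's own level has a reaction energy of -74.5 kcal/mol in electronic energy between the separate, relaxed molecules of the two sides at B3LYP-D3(BJ)/def2-SVP in the gas phase. The first single point yields a reaction energy of -72.2 kcal/mol in electronic energy between the separate, relaxed molecules of the two sides at B3LYP-D3(BJ)/6-31G(d)//B3LYP-D3(BJ)/def2-SVP in the gas phase. The second comes out with a reaction energy of -52.3 kcal/mol in electronic energy between the separate, relaxed molecules of the two sides at B3LYP-D3(BJ)/def2-TZVP//B3LYP-D3(BJ)/def2-SVP in the gas phase. The third has a reaction energy of -61.2 kcal/mol in electronic energy between the separate, relaxed molecules of the two sides at M06-2X/def2-TZVP//B3LYP-D3(BJ)/def2-SVP in the gas phase. For the fourth, you find a reaction energy of -79.0 kcal/mol in electronic energy between the separate, relaxed molecules of the two sides at ωB97X-D/def2-SVP//B3LYP-D3(BJ)/def2-SVP in the gas phase. The fifth yields a reaction energy of -57.1 kcal/mol in electronic energy between the separate, relaxed molecules of the two sides at ωB97X-D/def2-TZVP//B3LYP-D3(BJ)/def2-SVP in the gas phase.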